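Which bonds have to be made and broken in `[CH:8]#[N+:3][O-:6].COC(=O)[C:4]#[C:7]C(C)(C)C>>COC(=O)[c:4]1[cH:8][n:3][o:6][c:7]1C(C)(C)C`?

The step drawn here, read from left to right, is a 1,3-dipolar cycloaddition of a nitrile oxide to an alkyne.

Two bonds form, C8-C4 and O6-C7, and each joins an end of the nitrile oxide to an end of the alkyne. No bond breaks as drawn: C8-N3 and C4-C7 are triple bonds on the reactant side and stand as ring bonds on the product side. The nitrile oxide, `[CH:8]#[N+:3][O-:6]`, has a hydrogen on C8, a formal positive charge on N3 and a formal negative charge on O6. The alkyne, `COC(=O)[C:4]#[C:7]C(C)(C)C`, is unsymmetrical: C4 carries the methyl ester group and C7 carries the tert-butyl group. The new C8-C4 bond places the hydrogen-bearing carbon next to the ester-bearing carbon, and the new O6-C7 bond places the oxygen on the carbon with the tert-butyl group. The product, `COC(=O)[c:4]1[cH:8][n:3][o:6][c:7]1C(C)(C)C`, is a single molecule, an isoxazole with a five-membered ring, and it has no formal charge on N3 or O6.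

Throughout this class two molecules become one; both reaction energies are taken between the separate, relaxed molecules of the two sides, the reactant side's energy being taken off the product side's; the geometries, the harmonic frequencies and the energies all come from one level, B3LYP-D3(BJ)/def2-SVP in the gas phase. This step's reaction energy is -88.0 kcal/mol in electronic energy and -82.2 kcal/mol with zero-point energy: a correction of +5.8 kcal/mol. The correction is a change in zero-point energy, the energy that every vibration keeps even at absolute zero: where two molecules join, part of their translation and rotation turns into new vibrations, which add to the product side's zero-point energy. Over 22,029 computed steps of every class in which two molecules become one (up to 28 non-hydrogen atoms), the median of the corrections is +4.5 kcal/mol and four in five fall between +3.4 kcal/mol and +5.6 kcal/mol; for a similar step of a class not counted here: add 4.5 kcal/mol to its electronic reaction energy; margin 1.1 kcal/mol. That margin comes from the classes counted, most of them cycloadditions, and holds less often outside them. For the 231 steps counted in this class alone the correction has a median of +4.7 kcal/mol and spans +3.9 kcal/mol to +5.1 kcal/mol in four cases of five; the step told here stands over that range. The finer rule puts the reaction energy with zero-point energy of a further step of the class at its electronic reaction energy plus 4.7 kcal/mol, margin 0.8 kcal/mol (how far that range reaches from its median); it is the correction's spread that the margin measures: how accurate the reaction energy is at this level is another matter. This step by the coarser rule: -83.5 kcal/mol, against -82.2 kcal/mol from the calculation, a gap of 1.3 kcal/mol, outside that rule's margin of 1.1 kcal/mol. With the class's median instead, -88.0 kcal/mol plus 4.7 kcal/mol makes -83.3 kcal/mol, 1.1 kcal/mol away from the computed -82.2 kcal/mol, outside the class's margin of 0.8 kcal/mol; the nearer estimate is the class's.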